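The bonds to be made and broken here, named by their atom labels, stand in the reaction as drawn: `COC(=O)Cc1cccc[n:5]1.[CH2:1]1[O:3][O:6]1>>COC(=O)Cc1cccc[n+:5]1[O-:3].[CH2:1]=[O:6]`. The step drawn here, read from left to right, is an oxidation of a pyridine at nitrogen to its N-oxide by a dioxirane. N5-O3 is the bond to be made, between the ring nitrogen of the pyridine and one oxygen of the dioxirane. O3-O6 and O3-C1 are the two bonds to be broken, and both belong to the three-membered ring of C1, O3 and O6, so this ring opens. In the dioxirane, O3 has C1 and O6 as its two neighbours, and C1 carries two hydrogens. In the pyridine, N5 is a neutral ring atom bonded to two ring carbons. One of these carbons bears a methylene group, which links the ring to a methyl ester. New in the products are N5-O3, with a formal positive charge on N5 and a formal negative charge on O3, which now has N5 as its sole neighbour, and the carbon-oxygen double bond of formaldehyde, where O6-C1 rises to a double bond. On geometries from B3LYP-D3(BJ)/def2-SVP throughout: electronic energies in the gas phase, with barriers from the separated molecules. At B3LYP-D3(BJ)/def2-SVP this step's barrier is 2.5 kcal/mol, at B3LYP-D3(BJ)/def2-TZVP 5.8 kcal/mol: a move by +3.3 kcal/mol. In its class 33 steps are computed alike, median move +0.9 kcal/mol; eight of ten are found in the span from +0.2 kcal/mol to +2.2 kcal/mol: this step lies over the upper end of that span. A median move of +0.9 kcal/mol is less than the scatter around it: the allowance counts for more than the median; the B3LYP-D3(BJ)/def2-TZVP barrier of a next step computed alike is estimated from its B3LYP-D3(BJ)/def2-SVP barrier by adding the class's median, and 1.3 kcal/mol is the allowance: for eight of ten or more of the counted steps the allowance was enough. Left as it stands, this step's 2.5 kcal/mol at B3LYP-D3(BJ)/def2-SVP lies 3.3 kcal/mol from its barrier at B3LYP-D3(BJ)/def2-TZVP; the class's median added gives a sum of 3.4 kcal/mol, 2.4 kcal/mol away: outside the allowance. This step belongs to the 33 steps counted.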